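`COC(=O)OC[C@:3]1([N:1](C)C)[N:5]=[N:6]1`

Two groups sit on the ring carbon C3 as drawn: a dimethylamino group, attached through N1, and a methylene that leads on to a methyl carbonate. The other two bonds of C3 go to N5 and N6, which complete a three-membered ring. With those four bonds, C3 carries no hydrogen. The whole step as drawn is `COC(=O)OC[C@:3]1([N:1](C)C)[N:5]=[N:6]1>>COC(=O)OC[C:3][N:1](C)C.[N:5]#[N:6]`. As drawn, from left to right, this step is a loss of dinitrogen from a diazirine to a carbene.

The ring is the part that reacts. N5 and N6 are joined to each other by a double bond, and each has one further bond, to C3. Two bonds break in this step, C3-N5 and C3-N6, and both belong to the ring. No bond forms between atoms that were unconnected in the reactant. Along the chain from C3, the methylene carbon carries one oxygen of the carbonate; that oxygen is attached to the carbonyl carbon, which also bears a doubly bonded oxygen and a methoxy oxygen. None of these atoms changes a bond as drawn, and the two methyl groups keep their place on N1. The link C3-N1 is drawn as a single bond on both sides of the arrow. Two molecules stand on the product side: N5 and N6 are free dinitrogen, with a triple bond between them, and C3 now bears two bonds, one to N1 and one to the methylene, with the ring gone.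

Counted from the reactant at its lowest located minimum: electronic energies, gas phase, geometries from B3LYP-D3(BJ)/def2-SVP throughout. The barrier of this step: 14.0 kcal/mol at B3LYP/def2-SVP; 14.5 kcal/mol at B3LYP-D3(BJ)/def2-SVP; the move, +0.5 kcal/mol. Eight of ten of the 56 steps of its class computed alike show a move between -0.9 kcal/mol and +0.7 kcal/mol, with a median of -0.2 kcal/mol: this step lies inside that span. The class's median move, -0.2 kcal/mol, is small: what counts on a next step of this class computed alike is the allowance: the barrier at B3LYP/def2-SVP with the median added came within 0.9 kcal/mol of the barrier at B3LYP-D3(BJ)/def2-SVP in eight of ten or more of these steps. On this step itself 14.0 kcal/mol with the median added gives 13.8 kcal/mol, 0.7 kcal/mol from the 14.5 kcal/mol at B3LYP-D3(BJ)/def2-SVP: within that allowance; without the median added the miss is 0.5 kcal/mol; this step is one of the 56 steps counted.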